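`CC(=O)/[CH:5]=[N+:6](/C)[O-:2].FC(F)[C:1]#[CH:3]`

Let us start with what is on the board. In the left-hand molecule, C5 carries an acetyl group and one hydrogen and is doubly bonded to N6. N6 has a formal positive charge and bears a methyl group and O2, which has a formal negative charge. In the partner, C3 is the terminal alkyne carbon with its hydrogen, and C1 carries the difluoromethyl group. We write the whole step out: `CC(=O)/[CH:5]=[N+:6](/C)[O-:2].FC(F)[C:1]#[CH:3]>>CC(=O)[C@@H:5]1[N:6](C)[O:2][C:1](C(F)F)=[CH:3]1`.

The step drawn here, read from left to right, is a 1,3-dipolar cycloaddition of a nitrone to an alkyne.

Reading the drawing, C5-C3 forms and O2-C1 forms. C5-N6 drops to a single bond, and C3-C1 goes from triple to double in the new ring. In the saddle point we follow, the acetyl carbonyl group is s-trans to the C5-N6 double bond, and the reacting atoms form a ring of five atoms.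

What would we have said from the structures alone? The forecaster reasoned that the acetyl group would make this dipole electron-poor. It reasoned that the difluoromethyl group would make the alkyne electron-poor as well. The forecaster expected that neither partner would dominate the frontier-orbital interaction. The forecaster expected some cost to the barrier from lost conjugation between the acetyl group and the nitrone. The forecaster reasoned that two pi bonds would be traded for two new sigma bonds. It expected a negative reaction energy from that trade, with the lost conjugation tempering the gain slightly.

Now a convention for the board: unless something else is named, barriers are counted from the separated molecules and given in electronic energy, in the gas phase, at ωB97M-V/def2-TZVP//B3LYP-D3(BJ)/def2-SVP. The calculation finds a barrier of 8.7 kcal/mol above the separated molecules, in electronic energy at ωB97M-V/def2-TZVP//B3LYP-D3(BJ)/def2-SVP in the gas phase. The blind forecast of 17.0 kcal/mol for the barrier in electronic energy above the separated molecules at ωB97M-V/def2-TZVP//B3LYP-D3(BJ)/def2-SVP in the gas phase came out 8.3 kcal/mol too high.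

This same saddle point can carry other numbers. Zero-point energy comes first, and with it we write a barrier of 9.5 kcal/mol above the separated molecules, in electronic energy with zero-point energy at ωB97M-V/def2-TZVP//B3LYP-D3(BJ)/def2-SVP in the gas phase. The enthalpy of activation is the heat content of the saddle point minus that of the separated molecules, with vibrational, rotational and translational terms added to the electronic energy. For that quantity we have a barrier of 9.1 kcal/mol above the separated molecules, in enthalpy at ωB97M-V/def2-TZVP//B3LYP-D3(BJ)/def2-SVP in the gas phase. Free energy is next, and the board now carries a barrier of 22.1 kcal/mol above the separated molecules, in free energy (harmonic, 1 atm) at ωB97M-V/def2-TZVP//B3LYP-D3(BJ)/def2-SVP in the gas phase. Changing the treatment of the low modes, we write a barrier of 22.9 kcal/mol above the separated molecules, in free energy (low modes after Grimme, 1 atm) at ωB97M-V/def2-TZVP//B3LYP-D3(BJ)/def2-SVP in the gas phase. The standard state comes last, with a barrier of 20.2 kcal/mol above the separated molecules, in free energy (harmonic, 1 M) at ωB97M-V/def2-TZVP//B3LYP-D3(BJ)/def2-SVP in the gas phase. Its partner on the board is a barrier of 21.0 kcal/mol above the separated molecules, in free energy (low modes after Grimme, 1 M) at ωB97M-V/def2-TZVP//B3LYP-D3(BJ)/def2-SVP in the gas phase.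

Now we change the method and leave the structures alone. Keeping the structures of the saddle point and of the minima on both sides as B3LYP-D3(BJ)/def2-SVP gave them, the barrier in electronic energy above the separated molecules in the gas phase is 5.3 kcal/mol at B3LYP-D3(BJ)/def2-SVP, 5.8 kcal/mol at M06-2X/6-31G(d), 7.5 kcal/mol at PBE0-D3(BJ)/def2-TZVP, 11.8 kcal/mol at ωB97X-D/def2-TZVP and 8.7 kcal/mol at ωB97M-V/def2-TZVP. Taking these one at a time, with B3LYP-D3(BJ)/def2-SVP as the reference, M06-2X/6-31G(d)//B3LYP-D3(BJ)/def2-SVP moves the barrier, counted from the separated molecules, by no more than 0.5 kcal/mol, in electronic energy in the gas phase: the two values count as about the same. Next on the board, with B3LYP-D3(BJ)/def2-SVP as the reference, PBE0-D3(BJ)/def2-TZVP//B3LYP-D3(BJ)/def2-SVP gives a barrier, counted from the separated molecules, that is 2.2 kcal/mol higher, in electronic energy in the gas phase. Then, with B3LYP-D3(BJ)/def2-SVP as the reference, ωB97X-D/def2-TZVP//B3LYP-D3(BJ)/def2-SVP gives a barrier, counted from the separated molecules, that is 6.5 kcal/mol higher, in electronic energy in the gas phase.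

Where does the step lead? The path ends at a -45.5 kcal/mol reaction energy between the minima at the two ends of the path, in electronic energy at ωB97M-V/def2-TZVP//B3LYP-D3(BJ)/def2-SVP in the gas phase. The geometry's own level shows a -40.0 kcal/mol reaction energy between the minima at the two ends of the path, in electronic energy at B3LYP-D3(BJ)/def2-SVP in the gas phase. The free molecules show a -52.8 kcal/mol reaction energy between the separate, relaxed molecules of the two sides, in electronic energy at ωB97M-V/def2-TZVP//B3LYP-D3(BJ)/def2-SVP in the gas phase. The blind forecast of -47.0 kcal/mol for the reaction energy in electronic energy between the separate, relaxed molecules of the two sides at ωB97M-V/def2-TZVP//B3LYP-D3(BJ)/def2-SVP in the gas phase came out 5.8 kcal/mol too high.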